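`c1ccc(CS([N:1]2[CH2:6][CH2:3][N:2]([CH2:7][CH2:4]2)[CH2:5]CCC(=O)NO)(=O)=O)cc1`

Across this step every bond stays in place, and the benzylsulfonyl group on N1 and the hydroxamic acid chain joined to N2 through C5 stay on the same ring atoms in `c1ccc(CS([N:1]2[CH2:6][CH2:3][N:2]([CH2:7][CH2:4]2)[CH2:5]CCC(=O)NO)(=O)=O)cc1`. N1 and N2 face each other across the ring, and the moving part runs round it as C3-C6-N1-C4-C7-N2. The motion is a piperazine ring leaving its chair. The chair is the one in which C5 on N2 is equatorial. The source of energies and geometries is OrbMol v2, a neural network potential.

The forecaster read N2 as an ordinary tertiary amine and N1, under its sulfonyl group, as markedly flattened. A flatter N1 was taken to offer less torsional resistance around its ring bonds, and carbon-nitrogen torsions were judged softer than carbon-carbon ones, so the barrier was placed somewhat below that of cyclohexane. The crest was pictured with eclipsing around C3-C6 or C4-C7 and some strain between the sulfonyl group and neighbouring ring hydrogens. The sulfonyl group was seen as far from C5, which left the flexible chain free to follow. The end form was taken for a twist-boat with the substituent on N2 pseudo-equatorial, well above the chair, and the flattened N1 was thought to relieve a little of that cost. Any gas-phase folding of the hydroxamic acid tail toward N2 or a sulfonyl oxygen was expected to cancel, as the starting chair could likely form a comparable contact.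

The ring sets out as a chair and ends as a boat-like form. The total pucker of the ring is 0.58 Å in the chair, 0.60 Å in the transition structure and 0.71 Å in the boat-like form. The total of the bond angles around N2 moves from about 335° through 330° at the saddle to about 335°. Barriers start from the starting minimum, as gas-phase electronic energy, where nothing else is named. The step demands a climb of 8.3 kcal/mol in electronic energy to the saddle point. The path began from one starting conformer. On the barrier in electronic energy the forecaster said 9.5 kcal/mol, which is 1.2 kcal/mol too high. The potential aims to copy ωB97M-V/def2-TZVPD. Thermal terms give 8.6 kcal/mol as the free energy of activation at 298 K (low modes treated after Grimme). The second minimum sits 5.5 kcal/mol above the first in electronic energy. The guess of 5.0 kcal/mol for the end minus the start in electronic energy was 0.5 kcal/mol too low. The profile also holds 2.8 kcal/mol in electronic energy for the reverse step. This is the first leg of a ring inversion; the way on to the other chair was not computed.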